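I start with the drawing, as I would at the bench. In `C[C-:2](C)[N+:3]#[C:8]c1ccc(F)cc1.C[N:5]=[CH2:6]>>C[C:2]1(C)[N:3]=[C:8](c2ccc(F)cc2)[CH2:6][N:5]1C`, two methyl groups sit on C2, a fluorophenyl group sits on C8, N5 carries one methyl group and C6 is a bare methylene end. As drawn, from left to right, this step is a 1,3-dipolar cycloaddition of a nitrile ylide to an imine. Partner A is `C[C-:2](C)[N+:3]#[C:8]c1ccc(F)cc1`, which bears C2, N3 and C8, and partner B is `[CH2:6]=[N:5]C`, which bears N5 and C6. Reading the drawing, two bonds have to form, C8-C6 and C2-N5, the triple bond N3-C8 drops to a double bond, and the double bond C6-N5 drops to a single bond. The product is a five-membered ring. That leaves plain questions. How far apart are the reacting ends at the saddle point? How far has the bonding changed there? Which partner hands over electrons, what does it cost to bend each partner into shape, and how high is the climb?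

The optimised structure has lengths of 2.28 Å for C8-C6 and 2.48 Å for C2-N5 at the transition state. Once the ring is closed, the calculation has C8-C6 measuring 1.51 Å at the product end of the path and C2-N5 measuring 1.48 Å. To follow the bonding, note that by bond order is meant the Wiberg bond order in the IAO basis, by charge the IAO charge, at B3LYP-D3(BJ)/def2-SVP. The two new links show C8-C6 with a bond order of 0.30 at the transition state and C2-N5 with a bond order of 0.17. Among the bonds already present, the same structure has C6-N5 with a bond order of 1.69 and C2-N3 with a bond order of 1.49. On average the two forming bonds stand at 23% of their change in bond order, and the saddle point is early. Along the path the bonds change in one stage.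

Which way does the electron density go? Partner A has given up 0.18 e of charge at the transition state, and partner B has taken up 0.18 e of charge at the transition state.

Now for the energy, and here the level is M06-2X/def2-TZVP//B3LYP-D3(BJ)/def2-SVP in the gas phase, energies are told in electronic energy and a barrier is measured from the separated molecules, save where something else is named. The bill opens with 9.7 kcal/mol of electronic energy to distort partner A into its transition-state shape at B3LYP-D3(BJ)/def2-SVP in the gas phase. Next comes 5.3 kcal/mol of electronic energy to distort partner B into its transition-state shape at B3LYP-D3(BJ)/def2-SVP in the gas phase. Against these stands an electronic interaction energy of -16.4 kcal/mol between the two distorted partners at the transition state at B3LYP-D3(BJ)/def2-SVP in the gas phase. The climb itself comes out as a 2.2 kcal/mol barrier in electronic energy above the separated molecules at M06-2X/def2-TZVP//B3LYP-D3(BJ)/def2-SVP in the gas phase. Where does the step end? The ring closes with a reaction energy that comes to -67.5 kcal/mol in electronic energy between the separate, relaxed molecules of the two sides at M06-2X/def2-TZVP//B3LYP-D3(BJ)/def2-SVP in the gas phase.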